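`FC(F)(F)[C:9](=[CH2:5])/[C:4](c1ccccc1)=[CH:3]\[CH3:7]`

Bonds to make and break: H7-C5 forms and H7-C7 breaks, so the hydrogen H7 moves from carbon C7 to carbon C5. The carbon chain between those two ends reorganises its bonding in the same step: C7-C3 rises to a double bond, C4-C9 rises to a double bond, C3-C4 drops to a single bond, and C9-C5 drops to a single bond.

Start molecule: `[CH2:5]=[C:9](/[C:4](=[CH:3]\[CH3:7])c1ccccc1)C(F)(F)F`. It is an open-chain diene with five carbons in a row, in the order C5, C9, C4, C3, C7. C5 is a methylene end with two hydrogens. C7 is a methyl end, holding H7 and two other hydrogens. C3 carries one hydrogen and is the neighbour of that methyl end. C9, next to the receiving carbon C5, carries the trifluoromethyl group. C4, the middle carbon of the chain, carries the phenyl group and sits between C9 and C3. So both groups stand on adjacent inner carbons, and neither stands on an end carbon.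

Product: `[CH2:7]=[CH:3]/[C:4](=[C:9](\[CH3:5])C(F)(F)F)c1ccccc1`. Same five carbons, same order, same two groups on the same atoms. The old methylene end C5 is now a methyl group on C9, with the former H7 as its third hydrogen. The old methyl end C7 is now a methylene end, and with C3 it makes a vinyl group on C4. The double bond in the middle of the product joins C9 and C4: C9 holds the trifluoromethyl group and the new methyl group, C4 holds the phenyl group and the vinyl group. Each of those two carbons bears two different groups, so this double bond is stereogenic. The product is again a diene, now with its free end at C7. No ring opens or closes, and only H7 changes its carbon partner.

A card of this reaction's class is counted over 49 reactions that we have computed ourselves, each with a path that joins its two ends; each is, as drawn, a [1,5]-sigmatropic hydrogen shift; all of them are computed here along the path that forms the new stereogenic double bond in the (Z) form, and start from an open-chain cis-diene or an open-chain heptatriene with a group at position 2, 3 or 4. The level is ωB97M-V/def2-TZVP//B3LYP-D3(BJ)/def2-SVP in the gas phase, the energies are electronic, and a barrier counts from the minimum at the reactant end of the path. The card's median barrier is 37.9 kcal/mol, and eight of ten of its barriers lie between 37.1 kcal/mol and 38.8 kcal/mol. With each member left out in turn, the median of the others misses its barrier by 0.6 kcal/mol on the mean and comes within two kcal/mol for 94% of them. Made without this reaction, the estimate is 37.9 kcal/mol. Its calculated barrier is 39.8 kcal/mol. That lies over the upper end of the span of the card's middle eight tenths. At 1.9 kcal/mol too low, the estimate's miss is larger than the card's mean error of 0.6 kcal/mol. At the saddle point, for H7-C5 eight of ten of the card's reactions have 1.43 Å to 1.47 Å, the card estimates 1.46 Å, and the calculation gives 1.40 Å; for H7-C7 eight of ten of the card's reactions have 1.42 Å to 1.45 Å, the card estimates 1.43 Å, and the calculation gives 1.44 Å. The saddle point is central, judged by how far the bond changes have come.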